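`Cl[c:6]1o[cH:5][cH:8][cH:3]1.CC(=O)/[CH:7]=[CH:1]/Cl`

Before trusting any number, look at what is drawn. Each furan in this series carries one group on C6, a ring carbon bonded directly to the ring oxygen: a chlorine in `Cl[c:6]1[cH:3][cH:8][cH:5]o1`, a methoxy group in `CO[c:6]1[cH:3][cH:8][cH:5]o1`, a bromine in `Br[c:6]1[cH:3][cH:8][cH:5]o1` and an ethyl group in `CC[c:6]1[cH:3][cH:8][cH:5]o1`. The other ring carbon bonded to that oxygen is C5, and it carries only hydrogen, as do C3 and C8. The partner is the same throughout, `CC(=O)/[CH:7]=[CH:1]/Cl`: its C1 carries a chlorine and its C7 carries an acetyl group.

What has to happen in every member? Take the chloro member as drawn: `Cl[c:6]1o[cH:5][cH:8][cH:3]1.CC(=O)/[CH:7]=[CH:1]/Cl>>CC(=O)[C@@H:7]1[C@H:5]2O[C@:6](Cl)([CH:3]=[CH:8]2)[C@H:1]1Cl`. Two bonds form, C6-C1 and C5-C7, and the reacting atoms form a ring of six atoms at the transition state. C3-C8 rises to a double bond, while C6-C3, C8-C5 and C1-C7 each drop to a single bond. The ring oxygen stays bonded to C5 and C6 and ends up as a bridge. The varied group therefore stands on one end of the new bond C6-C1, and the chlorine of the partner stands on the other end.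

By the atom attached to C6, the members fall into three groups: a carbon in the ethyl member, an oxygen in the methoxy member and a halogen in the chloro and bromo members. What might that difference do to the barrier?

From the structures alone, the forecaster reasoned that the answer would depend on how well the furan would donate electrons to the enone. The forecaster expected that the methoxy group would push charge into the ring through its oxygen lone pair. That compact group should also leave room at the forming C6-C1 bond, and the forecaster judged that this member would have the lowest barrier. An ethyl group was thought to be a weak donor that would take up more room beside the forming bond. The forecaster expected that the ethyl member would come second. The two halogens should pull electrons out of the ring and return only a little, and the forecaster reasoned that both members would stand at the top. Bromine would take up more room than chlorine at the contact with the chlorine on C1. The forecaster judged that the bromo member would have the highest barrier, with the chloro member just below it.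

That is a claim about an order, and an order needs a common yardstick. Barriers are counted from the separated molecules; unless something else is named they are given in electronic energy, in the gas phase, at ωB97M-V/def2-TZVP//B3LYP-D3(BJ)/def2-SVP. The members are compared by their endo transition states, and the exo ones are left out.

Now for the four barriers: the blind forecast that the barriers would rise in the order the methoxy member, the ethyl member, the chloro member and the bromo member does not hold: in rising order of the barrier in electronic energy above the separated molecules at ωB97M-V/def2-TZVP//B3LYP-D3(BJ)/def2-SVP in the gas phase: the ethyl member, 18.9 kcal/mol; the methoxy member, 20.0 kcal/mol, and the bromo member, 20.1 kcal/mol, and the chloro member, 20.1 kcal/mol, about the same.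

How wide is the spread across the series? The calculation gives a range of 1.2 kcal/mol between the lowest and the highest value of the barrier in electronic energy above the separated molecules at ωB97M-V/def2-TZVP//B3LYP-D3(BJ)/def2-SVP in the gas phase in the series. A second value belongs beside it, a range of 1.6 kcal/mol between the lowest and the highest value of the barrier in electronic energy above the separated molecules at B3LYP-D3(BJ)/def2-SVP in the gas phase in the series. A spread alone hides where each member stands, and each one has to be looked at in that second set. Take a 15.2 kcal/mol barrier in electronic energy above the separated molecules at B3LYP-D3(BJ)/def2-SVP in the gas phase for the ethyl member. Beside it stands a 16.0 kcal/mol barrier in electronic energy above the separated molecules at B3LYP-D3(BJ)/def2-SVP in the gas phase for the methoxy member. The third entry is a 16.7 kcal/mol barrier in electronic energy above the separated molecules at B3LYP-D3(BJ)/def2-SVP in the gas phase for the chloro member. The set is complete with a 16.8 kcal/mol barrier in electronic energy above the separated molecules at B3LYP-D3(BJ)/def2-SVP in the gas phase for the bromo member.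

What else differs from member to member? One candidate is the energy of the whole step, from the two separate molecules to the bridged product. Start with a reaction energy of -14.9 kcal/mol in electronic energy between the separate, relaxed molecules of the two sides at ωB97M-V/def2-TZVP//B3LYP-D3(BJ)/def2-SVP in the gas phase for the chloro member. Next comes a reaction energy of -14.8 kcal/mol in electronic energy between the separate, relaxed molecules of the two sides at ωB97M-V/def2-TZVP//B3LYP-D3(BJ)/def2-SVP in the gas phase for the bromo member. The methoxy furan has its own entry, a reaction energy of -15.8 kcal/mol in electronic energy between the separate, relaxed molecules of the two sides at ωB97M-V/def2-TZVP//B3LYP-D3(BJ)/def2-SVP in the gas phase for the methoxy member. The ethyl furan closes this list with a reaction energy of -14.2 kcal/mol in electronic energy between the separate, relaxed molecules of the two sides at ωB97M-V/def2-TZVP//B3LYP-D3(BJ)/def2-SVP in the gas phase for the ethyl member.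

A sceptic then wants to see the saddle point itself, and two terms need defining before it can be described. By bond order is meant the Wiberg bond order in the IAO basis, by charge the IAO charge, at B3LYP-D3(BJ)/def2-SVP. The transition state is central in all four members.

How far has each new bond come at that point? Each bond has its own share of the change, and each member has to be asked separately. C6-C1 has made 56% of its change in bond order at the transition state of the ethyl member, and C5-C7 has made 37% of its change in bond order. C6-C1 has made 52% of its change in bond order at the transition state of the chloro member, and C5-C7 has made 39% of its change in bond order. C6-C1 has made 53% of its change in bond order at the transition state of the bromo member, and C5-C7 has made 39% of its change in bond order. C6-C1 has made 48% of its change in bond order at the transition state of the methoxy member, and C5-C7 has made 44% of its change in bond order. C6-C1 and C5-C7 are about equally far along at the transition state of the methoxy member.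

Where does the charge sit at that point? The atom to ask about is C6, the carrier of the varied group. In rising order of the charge on C6 at the transition state: the bromo member, 0.11 e; the chloro member, 0.16 e; the ethyl member, 0.20 e; the methoxy member, 0.38 e. Its partner in the new bond is C1. In rising order of the charge on C1 at the transition state: the methoxy member, -0.17 e; the chloro member, -0.13 e, and the bromo member, -0.12 e, and the ethyl member, -0.12 e, about the same.

The other new bond joins C5 and C7, the two atoms away from the varied group, and each member needs its own pair of values there. The calculation has C5 with a charge of 0.05 e at the transition state of the methoxy member and C7 with a charge of -0.22 e. Beside that pair stand C5 with a charge of 0.07 e at the transition state of the ethyl member and C7 with a charge of -0.24 e. Next come C5 with a charge of 0.07 e at the transition state of the bromo member and C7 with a charge of -0.23 e. The final pair is C5 with a charge of 0.07 e at the transition state of the chloro member and C7 with a charge of -0.23 e.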